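Start with the drawing: `Cc1ccc([C:8]([C:3](C)=[C:5](C)[CH3:7])=[O:4])cc1>>Cc1ccc(/[C:8](=[C:3](\C)[C:5](C)=[CH2:7])[OH:4])cc1`. On the left, C8 carries O4 as a carbonyl oxygen and also a benzene ring with a methyl group on it. Next door, C3 bears a methyl group and is double-bonded to C5. And C5? It carries a methyl group of its own and the methyl carbon C7, and H7 is one of the hydrogens on C7. On the right, the former H7 sits on O4, C8 is double-bonded to C3, and C7 is a methylene end on C5. What has to happen, then? H7-C7 breaks and H7-O4 forms. C7-C5 rises to a double bond, and C3-C8 rises to a double bond. C5-C3 drops to a single bond, and C8-O4 drops to a single bond.

As drawn, from left to right, this step is a [1,5] sigmatropic shift of hydrogen from a methyl group, cis to the carbonyl group, to the oxygen of an enone or enal, giving a dienol.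

What should you expect from the structures alone? The forecaster reasoned that the dienol should lie above the ketone. It argued that a carbon-oxygen double bond would be traded for a carbon-carbon double bond and a hydroxyl group. The forecaster concluded that such an uphill step should have a late transition state, with H7 already well over toward O4. The forecaster mistook the methyl carbon-hydrogen bond on C7, which is allylic and so activated, for a strong and unactivated one, and judged that breaking it would be the main cost of the climb. It expected one event with no intermediate. The hydrogen should leave C7 as it attached to O4, so the two bond changes would run together in one stage through one transition state.

To put numbers on all this, you need the setting. The setting, unless another is named: electronic energy, B3LYP-D3(BJ)/def2-SVP, the gas phase, with a barrier measured from the minimum at the reactant end of the path. Bond orders are Wiberg bond orders in the IAO basis and charges are IAO charges.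

Now watch H7 and its two partners, O4 and C7, on the way up. Once 24% of the stretch of the path in which the bonds change lies behind, the electronic energy at B3LYP-D3(BJ)/def2-SVP in the gas phase has come to 18.8 kcal/mol above the minimum at the reactant end of the path; H7-O4 measures 1.58 Å (bond order 0.12), H7-C7 measures 1.12 Å (0.78).

Where does the transition state lie? The transition state lies at 45% of the stretch of the path in which the bonds change. How far have those two bonds come there? The blind forecast that the transition state would be late does not hold: the two forming and breaking bonds have made 53% of their change in bond order at the transition state, on average: by that measure (under 40% early, over 60% late) it is central; where it lies on the way, in per cent of the stretch, is another measure.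

How high is that point? The climb comes out as a barrier of 32.7 kcal/mol at ωB97M-V/def2-TZVP//B3LYP-D3(BJ)/def2-SVP in the gas phase, in electronic energy, above the minimum at the reactant end of the path. Beside it stands a barrier of 28.4 kcal/mol at B3LYP-D3(BJ)/def2-SVP in the gas phase, in electronic energy, above the minimum at the reactant end of the path. The blind forecast of 38.0 kcal/mol for the barrier in electronic energy above the minimum at the reactant end of the path at B3LYP-D3(BJ)/def2-SVP in the gas phase proved 9.6 kcal/mol too high.

Do the two bonds to H7 change together, or one after the other? The blind forecast that the two bonds would change together along the path is left without a verdict here. And the shape of the path? The forecast that the path would run in one stage holds: along the path the bonds change in one stage.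

Stay with H7-O4 and H7-C7 down the far side. Once 98% of the stretch of the path in which the bonds change lies behind, the electronic energy at B3LYP-D3(BJ)/def2-SVP in the gas phase has come to 16.2 kcal/mol above the minimum at the reactant end of the path; H7-O4 measures 0.98 Å (bond order 0.76), H7-C7 measures 1.86 Å (0.07). The path goes on beyond the point at 98% of that stretch: the energy there is still 4.5 kcal/mol above the minimum at the product end of the path. The calculation gives a reaction energy of 11.7 kcal/mol at B3LYP-D3(BJ)/def2-SVP in the gas phase, in electronic energy, between the minima at the two ends of the path.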